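As drawn in `Clc1ccc([N:9]=[N+:1]=[N-:6])cc1.O=C1OC[CH:2]=[CH:5]1>>O=C1OC[C@H:2]2[N:9](c3ccc(Cl)cc3)[N:1]=[N:6][C@@H:5]12`, the azide nitrogen N9 carries the para-chlorophenyl ring, N6 is the free end of the nitrogen chain, and N1 stands between them. On the other partner, C5 is bonded to the carbonyl carbon of the lactone, while C2 is bonded to the ring methylene group that leads to the ring oxygen. Two new bonds are drawn, N9-C2 and N6-C5, and C2-C5 and N1-N9 each drop to a single bond. The product carries a new ring of five atoms, fused to the lactone.

As drawn, from left to right, this step is a 1,3-dipolar cycloaddition of an azide to an alkene.

The forecaster reasoned that the lactone carbonyl would make the alkene electron poor. It expected the dominant interaction to run from the filled orbital of the azide into the empty orbital of the alkene. The forecaster thought that the conjugating carbonyl would keep that gap modest. The para-chlorophenyl group should slightly dampen the nucleophilic character of the azide. The barrier should be typical of an aryl azide adding to an activated alkene. The forecaster argued that two pi bonds would turn into two sigma bonds. It expected an exothermic step on the electronic surface. The new bicyclic junction and the lost conjugation of the azide with the aryl ring should temper that gain a little, it thought, though it was probably mistaken to count that conjugation as lost, since the N9 lone pair can still conjugate with the aryl ring in the product.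

The level is ωB97M-V/def2-TZVP//B3LYP-D3(BJ)/def2-SVP in the gas phase, the energies are given in electronic energy and a barrier is counted from the separated molecules, unless something else is named. The calculation places the saddle point at a 19.1 kcal/mol barrier in electronic energy above the separated molecules at ωB97M-V/def2-TZVP//B3LYP-D3(BJ)/def2-SVP in the gas phase. The blind forecast of 21.0 kcal/mol for the barrier in electronic energy above the separated molecules at ωB97M-V/def2-TZVP//B3LYP-D3(BJ)/def2-SVP in the gas phase came out 1.9 kcal/mol too high, which counts as a hit.

The next question is what other levels give on the same geometries. The barrier in electronic energy above the separated molecules in the gas phase, always with the saddle point and the minima on both sides as optimised at B3LYP-D3(BJ)/def2-SVP, comes to 13.7 kcal/mol at B3LYP-D3(BJ)/def2-SVP, 16.6 kcal/mol at M06-2X/6-31G(d), 16.5 kcal/mol at PBE0-D3(BJ)/def2-TZVP, 17.3 kcal/mol at ωB97X-D/def2-SVP and 19.1 kcal/mol at ωB97M-V/def2-TZVP. The shifts are best read against the level that supplied the geometries. Going from B3LYP-D3(BJ)/def2-SVP to M06-2X/6-31G(d)//B3LYP-D3(BJ)/def2-SVP, in electronic energy in the gas phase, raises the barrier, counted from the separated molecules, by 2.9 kcal/mol. Going from B3LYP-D3(BJ)/def2-SVP to PBE0-D3(BJ)/def2-TZVP//B3LYP-D3(BJ)/def2-SVP, in electronic energy in the gas phase, raises the barrier, counted from the separated molecules, by 2.8 kcal/mol. Going from B3LYP-D3(BJ)/def2-SVP to ωB97X-D/def2-SVP//B3LYP-D3(BJ)/def2-SVP, in electronic energy in the gas phase, raises the barrier, counted from the separated molecules, by 3.6 kcal/mol.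

There remains the question of where the step leads. The path closes with a -17.9 kcal/mol reaction energy in electronic energy between the minima at the two ends of the path at ωB97M-V/def2-TZVP//B3LYP-D3(BJ)/def2-SVP in the gas phase. The calculation also yields a -13.7 kcal/mol reaction energy in electronic energy between the minima at the two ends of the path at B3LYP-D3(BJ)/def2-SVP in the gas phase. Beside these stands a -24.5 kcal/mol reaction energy in electronic energy between the separate, relaxed molecules of the two sides at ωB97M-V/def2-TZVP//B3LYP-D3(BJ)/def2-SVP in the gas phase. The blind forecast of -30.0 kcal/mol for the reaction energy in electronic energy between the separate, relaxed molecules of the two sides at ωB97M-V/def2-TZVP//B3LYP-D3(BJ)/def2-SVP in the gas phase came out 5.5 kcal/mol too low.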